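`c1coc([C:5]([CH:4]=[CH2:9])=[O:2])c1.C1C[CH:1]=[CH:7]1`

Which bonds have to be made here? They are C9-C7 and O2-C1, and you find their atoms in this reaction: `c1coc([C:5]([CH:4]=[CH2:9])=[O:2])c1.C1C[CH:1]=[CH:7]1>>c1coc([C:5]2=[CH:4][CH2:9][C@H:7]3CC[C@H:1]3[O:2]2)c1`. The step drawn here, read from left to right, is a hetero-Diels-Alder reaction of a heterodiene with an alkene.

What are the two molecules? The heterodiene `[CH2:9]=[CH:4][C:5](=[O:2])c1ccco1` is a vinyl ketone, and its four reacting atoms run O2, C5, C4, C9. The carbonyl carbon C5 bears a furan ring, joined through the ring carbon next to the furan oxygen. C4 bears one hydrogen, and C9 is a terminal methylene end. The alkene `[CH:1]1=[CH:7]CC1` is cyclobutene: C1 and C7 share its double bond, each bears one hydrogen, and two methylene groups complete the four-membered ring.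

What happens to the double bonds? C5-O2 drops to a single bond, C9-C4 drops to a single bond, and C7-C1 drops to a single bond, while C4-C5 rises to a double bond. What is new in `[CH:4]1=[C:5](c2ccco2)[O:2][C@@H:1]2CC[C@@H:7]2[CH2:9]1`? It has a six-membered ring holding O2 as its ring oxygen, fused to the four-membered ring at C7-C1.

B3LYP-D3(BJ)/def2-SVP, gas phase, for energies, geometries and harmonic frequencies alike; in this class two molecules meet at the saddle point, and both barriers count from the separated molecules. This step's numbers are for its exo transition state, which lies above the endo one. To the electronic barrier is added the change in zero-point energy, the energy that a molecule's vibrations keep even at absolute zero. This step's barrier: 14.2 kcal/mol in electronic energy, 15.8 kcal/mol with zero-point energy; the correction is +1.6 kcal/mol. Among 153 steps of this class the correction runs from +1.4 kcal/mol to +2.0 kcal/mol in four cases of five, with +1.7 kcal/mol as its median; the step told here lies inside that range. A margin of 0.3 kcal/mol around the electronic barrier plus 1.7 kcal/mol took in at least four in five of these steps: keep it for a further step. Tried on this step: 14.2 kcal/mol and 1.7 kcal/mol add up to 15.9 kcal/mol; the calculation gives 15.8 kcal/mol: 0.1 kcal/mol off, inside the margin.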